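`CC(C)(C)/[CH:1]=[N+:2](/C)[O-:9].[CH2:6]=[S:4]`

What does putting a 2-thienyl group in place of a tert-butyl group on C1 do to the barrier of this ring closure and to its transition state?

The answer starts from the drawn reactions. The tert-butyl member is `CC(C)(C)/[CH:1]=[N+:2](/C)[O-:9].[CH2:6]=[S:4]>>CC(C)(C)[C@@H:1]1[N:2](C)[O:9][CH2:6][S:4]1`, and the 2-thienyl member is `C/[N+:2]([O-:9])=[CH:1]/c1cccs1.[CH2:6]=[S:4]>>C[N:2]1[O:9][CH2:6][S:4][C@H:1]1c1cccs1`. In each, the two partners join through two new bonds, C1-S4 and O9-C6, and the product is a five-membered ring. The varied group stands directly on C1, an atom that gains a bond, and N2 stands between C1 and O9. The methyl group on N2 and the partner that brings C6 and S4 are the same in both members.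

Two questions are open. How high is the barrier in each member, and how do the distances and bond orders of the two new bonds compare between the members?

For the energies, energies are given in electronic energy at ωB97M-V/def2-TZVP//B3LYP-D3(BJ)/def2-SVP in the gas phase and a barrier is counted from the complex of the two partners, unless something else is named. In the calculation, going from the 2-thienyl member to the tert-butyl member lowers the barrier in electronic energy above the complex of the two partners at ωB97M-V/def2-TZVP//B3LYP-D3(BJ)/def2-SVP in the gas phase by 2.2 kcal/mol, from 4.6 kcal/mol to 2.4 kcal/mol.

Next come the two transition states. The bond orders are of Wiberg's kind, in the IAO basis, at B3LYP-D3(BJ)/def2-SVP. The transition state is early in both members.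

The varied group stands on C1. The bond to ask about at this carbon is C1-S4, which links C1 to the sulfur of the partner. How long is it at each saddle point? In the optimised structures, C1-S4 at the transition state of the 2-thienyl member, 2.59 Å, is shorter than that bond at the transition state of the tert-butyl member, 2.71 Å. And how far has it come in bond order? By the computed bond orders, the share of its change in bond order that C1-S4 has made at the transition state of the tert-butyl member, 19%, is smaller than that at the transition state of the 2-thienyl member, 28%.

Across N2 lies O9, and its new bond to C6 is the next one to ask about. Does the change reach this bond too? In the same structures, O9-C6 at the transition state of the tert-butyl member, 2.08 Å, is longer than that bond at the transition state of the 2-thienyl member, 1.88 Å. As for its progress, the share of its change in bond order that O9-C6 has made at the transition state of the 2-thienyl member, 47%, is larger than that at the transition state of the tert-butyl member, 28%.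

Where does each path end? In the computed energies, the reaction energy in electronic energy between the minima at the two ends of the path at ωB97M-V/def2-TZVP//B3LYP-D3(BJ)/def2-SVP in the gas phase for the 2-thienyl member, -20.4 kcal/mol, is higher than that for the tert-butyl member, -29.4 kcal/mol.

Does the barrier go with the O9-C6 distance at the transition state?

In this pair the lower barrier in electronic energy above the complex of the two partners at ωB97M-V/def2-TZVP//B3LYP-D3(BJ)/def2-SVP in the gas phase goes with the longer O9-C6 distance at the transition state.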